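The reactant `Cc1oc(C)c(N)c1C` is a five-membered ring of one oxygen and four carbons, and every ring carbon carries a substituent. With labels it reads `C[c:2]1o[c:1](C)[c:9](C)[c:3]1N`. C2 and C1 are the two carbons bonded to the ring oxygen, and each of them bears a methyl group. C3, the neighbour of C2, bears the amino group. C9, the neighbour of C1, bears the third methyl group, and C3 and C9 are bonded to each other.

The product `CC1=C(N)[C@]2(C)O[C@]12C`, with labels `C[C@@:2]12O[C@:1]1(C)[C:9](C)=[C:3]2N`, keeps all of these atoms and all of these substituents. One bond is new: C2-C1 forms across the ring, between the two carbons that flank the oxygen. The oxygen, C2 and C1 then make up a three-membered ring, and C2, C1, C9 and C3 make up a four-membered ring that shares the new bond with it. The remaining changes lie in the carbon chain. As drawn, C2-C3 drops to a single bond, C1-C9 drops to a single bond, and C3-C9 rises to a double bond. In the product the amino group on C3 and the methyl group on C9 thus stand at the two ends of the one remaining carbon-carbon double bond, while C2 and C1 have become carbons with four single bonds each.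

Three questions are open. How high is the top of the path? Where along the bond changes does the transition state lie? How far apart do C2 and C1 stand at the points along the way, and what bond order links them there?

Two conventions come in front of the numbers. For the energies, unless something else is named, an energy here is an electronic energy at B3LYP-D3(BJ)/def2-SVP in the gas phase, and a barrier is counted from the minimum at the reactant end of the path. For the bonding, bond orders are Wiberg bond orders in the IAO basis and charges are IAO charges.

The path is followed from the reactant end, and the thing to look at throughout is the pair C2 and C1 on either side of the oxygen. In the calculation, 2% into the stretch of the path in which the bonds change, the electronic energy at B3LYP-D3(BJ)/def2-SVP in the gas phase stands at 94.6 kcal/mol above the minimum at the reactant end of the path; C2-C1 is 2.08 Å long (bond order 0.17).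

What is the shape of the path beyond this point? Here the path has a single stage. The place of the saddle point is the next question, and the computed path shows that the transition state comes at 22% of the stretch of the path in which the bonds change. As for its character, judged by how far the bond changes have come, the transition state is early.

The next thing to look at is the same pair of carbons just beyond the saddle point. There, 25% into the stretch of the path in which the bonds change, the electronic energy at B3LYP-D3(BJ)/def2-SVP in the gas phase stands at 97.2 kcal/mol above the minimum at the reactant end of the path; C2-C1 is 1.96 Å long (bond order 0.47). On the progress of the new bond, C2-C1 reaches half of its change at 30% of the stretch of the path in which the bonds change.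

The height of the top remains. Along this path the calculation finds a barrier in electronic energy above the minimum at the reactant end of the path at B3LYP-D3(BJ)/def2-SVP in the gas phase that comes to 97.3 kcal/mol. Single-point energies on the same geometries yield a barrier in electronic energy above the minimum at the reactant end of the path at ωB97M-V/def2-TZVP//B3LYP-D3(BJ)/def2-SVP in the gas phase that comes to 96.5 kcal/mol.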